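`CC(C)(C)[C:6](/[CH:2]=[CH:4]\[CH:1]=[CH2:8])=[O:3]`

Which bonds between C8, O3 and the carbon chain have to be made and broken in `CC(C)(C)[C:6](/[CH:2]=[CH:4]\[CH:1]=[CH2:8])=[O:3]>>CC(C)(C)[C:6]1=[CH:2][CH:4]=[CH:1][CH2:8][O:3]1`? The step drawn here, read from left to right, is a 6 pi electrocyclic ring closure.

C8-O3 has to be made, and it is the one bond that forms. No bond breaks outright. Five further bonds, all along the chain that links O3 to C8, change their order.

What is the molecule on the left? The reactant `[CH2:8]=[CH:1]/[CH:4]=[CH:2]\[C:6](=[O:3])C(C)(C)C` is an open-chain ketone. O3 is the carbonyl oxygen on C6, and from C6 the chain runs through C2, C4 and C1 to C8. It carries two carbon-carbon double bonds, C2-C4 and C1-C8, joined by the single bond C1-C4. The C2-C4 double bond is cis as drawn, with C6 and C1 on the same side of it.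

What sits at the reacting atoms? C6 carries a tert-butyl group and no hydrogen. C2, C4 and C1 carry one hydrogen each, and C8 is a methylene end with two hydrogens. O3 is bonded to C6 alone.

How do the orders change? C6-O3 drops to a single bond, and C2-C6 rises to a double bond. C4-C2 drops to a single bond, and C1-C4 rises to a double bond. C8-C1 drops to a single bond.

What is new in the product `CC(C)(C)[C:6]1=[CH:2][CH:4]=[CH:1][CH2:8][O:3]1`? It holds a six-membered ring of five carbons and one oxygen, closed by C8-O3. O3 now bears two carbons, and the tert-butyl group stands on the ring at C6.

Geometries from B3LYP-D3(BJ)/def2-SVP; on them electronic energies in the gas phase, barriers from the reactant at its lowest located minimum.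

This step's barrier reads 23.4 kcal/mol at B3LYP/def2-SVP and 21.8 kcal/mol at B3LYP-D3(BJ)/def2-SVP, a move by -1.6 kcal/mol. Eight of ten of the 171 steps of its class computed alike show a move between -3.3 kcal/mol and -1.0 kcal/mol, with a median of -1.5 kcal/mol: this step lies inside that span. A next step of this class computed alike: its barrier at B3LYP/def2-SVP plus the class's median, give or take 1.8 kcal/mol, is what to expect at B3LYP-D3(BJ)/def2-SVP: it held in eight of ten or more of these steps. On this step itself 23.4 kcal/mol with the median added gives 21.9 kcal/mol, 0.1 kcal/mol from the 21.8 kcal/mol at B3LYP-D3(BJ)/def2-SVP: within that allowance; taken as it is, the barrier at B3LYP/def2-SVP misses that at B3LYP-D3(BJ)/def2-SVP by 1.6 kcal/mol; this step is itself among the 171 steps counted.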